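Which groups sit on the reacting atoms of `C=C[C:1]#[N+:8][O-:6].C/[N:2]=[CH:4]/CC(F)F>>C=C[C:1]1=[N:8][O:6][C@H:4](CC(F)F)[N:2]1C`?

The nitrile oxide, `C=C[C:1]#[N+:8][O-:6]`, has a vinyl group on C1. C1 is triply bonded to N8, and N8, with a formal positive charge, is bonded to O6, with a formal negative charge. The three atoms C1, N8 and O6 form an open chain, and the vinyl group is its one substituent. The imine, `C/[N:2]=[CH:4]/CC(F)F`, has a methyl group on N2. N2 is doubly bonded to C4, and C4 bears one hydrogen and a methylene group. That methylene group is bonded to a carbon with two fluorine atoms and one hydrogen.

As drawn, from left to right, this step is a 1,3-dipolar cycloaddition of a nitrile oxide to an imine.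

Which atoms of one molecule bond to which atoms of the other? C1 of the nitrile oxide bonds to N2 of the imine: C1-N2 forms. O6, at the other end of the chain, bonds to the imine carbon: O6-C4 forms. Two new bonds join the molecules, and each end of the chain is bound to one end of the imine double bond.

What becomes of the multiple bonds between these atoms? C1-N8, drawn triple in the nitrile oxide, is drawn double in the product. N2-C4 drops to a single bond.

What is new in the product, `C=C[C:1]1=[N:8][O:6][C@H:4](CC(F)F)[N:2]1C`? A ring closes through C1, N8, O6, C4 and N2. C1 now bears N2 beside its vinyl group. N2 bears C1, C4 and its methyl group, all by single bonds. C4 bears O6, N2, its hydrogen and its fluorinated side chain, and it is a stereocentre, drawn in one configuration. N8 and O6 carry no formal charge.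

In this class two molecules meet at the saddle point; level, geometries and harmonic frequencies: B3LYP-D3(BJ)/def2-SVP; ideal gases, 298.15 K, 1 atm each; barriers count from the separated molecules. From electronic to Gibbs free energy a barrier adds three changes: zero-point energy, thermal enthalpy, and entropy times minus the temperature. The barrier goes from 2.7 kcal/mol in electronic energy to 16.5 kcal/mol in free energy: by +13.8 kcal/mol. Two molecules become one unit at the saddle point, so free motion turns into vibration: the entropy term alone comes to +13.3 kcal/mol. Four in five of 57 counted reactions of the class show a correction from +11.7 kcal/mol to +14.5 kcal/mol, median +13.4 kcal/mol; here it lies inside that range. For a further reaction of the class: its electronic barrier plus 13.4 kcal/mol, margin 1.7 kcal/mol: enough in at least four of five counted reactions. 2.7 kcal/mol plus 13.4 kcal/mol makes 16.1 kcal/mol; computed: 16.5 kcal/mol; the gap, 0.4 kcal/mol, lies inside the margin.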